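`CC(=O)O/[CH:6]=[CH:7]/[CH:2]=[CH2:8].O=[N+]([O-])[CH:9]=[CH2:4]`

What does changing the group on C9 of the alkene do to the barrier of this ring closure with one fixed diene, and which other quantity changes from member to member along with that barrier?

The position that varies is C9, and the groups tried there are nitro, formyl, cyano and methoxycarbonyl. The four alkenes are `C=C[N+](=O)[O-]`, `C=CC=O`, `C=CC#N` and `C=CC(=O)OC`, and each meets the same diene, `C=C/C=C/OC(C)=O`. The nitro member can stand for the drawing of all four: `CC(=O)O/[CH:6]=[CH:7]/[CH:2]=[CH2:8].O=[N+]([O-])[CH:9]=[CH2:4]>>CC(=O)O[C@H:6]1[CH:7]=[CH:2][CH2:8][C@H:9]([N+](=O)[O-])[CH2:4]1`.

All members share one set of bond changes. Two bonds form, C8-C9 and C6-C4, and no bond breaks. C8 is the methylene end of the diene, and C6 is its other end, the carbon that bears the acetate oxygen. C9 is the alkene carbon with the varied group, and C4 is the methylene end of the alkene. Inside the diene, C8-C2 and C7-C6 each drop to a single bond, and C2-C7 rises to a double bond. In the alkene, C9-C4 drops to a single bond. At the transition state, the reacting atoms C6, C7, C2, C8, C9 and C4 form a ring of six atoms. The drawn product is a six-membered ring with its one double bond between C2 and C7. In that ring, C4 stands between C6, with the acetate oxygen, and C9, with the varied group.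

What differs sits directly on a reacting atom. The varied group hangs on C9, an end of the new bond C8-C9, and everything else in the drawings stays the same. The members fall into groups by the atom that ties the group to C9. In the nitro member that atom is nitrogen, drawn with a positive formal charge, and one of its oxygens is drawn with a negative one. In the other three members it is carbon. Within those three, the formyl and methoxycarbonyl groups have a carbon-oxygen double bond on that carbon, while the cyano group has a carbon-nitrogen triple bond there.

How high are the barriers, and do these groups separate in them? Unless something else is named, an energy here is an electronic energy at ωB97M-V/def2-TZVP on geometries from B3LYP-D3(BJ)/def2-SVP in the gas phase, and a barrier is counted from the separated molecules. Each member's transition state is the exo one; the endo paths are not compared here. In the calculation, the barrier in electronic energy above the separated molecules at ωB97M-V/def2-TZVP//B3LYP-D3(BJ)/def2-SVP in the gas phase for the nitro member, 17.6 kcal/mol, and that for the formyl member, 18.1 kcal/mol, are about the same. For the remaining two members, the barrier in electronic energy above the separated molecules at ωB97M-V/def2-TZVP//B3LYP-D3(BJ)/def2-SVP in the gas phase for the cyano member, 18.5 kcal/mol, is higher than that for the methoxycarbonyl member, 17.4 kcal/mol. The whole series spans a range of 1.1 kcal/mol between the lowest and the highest value of the barrier in electronic energy above the separated molecules at ωB97M-V/def2-TZVP//B3LYP-D3(BJ)/def2-SVP in the gas phase in the series. The same transition states also give a range of 1.9 kcal/mol between the lowest and the highest value of the barrier in electronic energy above the separated molecules at B3LYP-D3(BJ)/def2-SVP in the gas phase in the series.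

Which other quantity changes from member to member? The reaction energy is the one to take up next, for the products differ only in the group on C9. In rising order of the reaction energy in electronic energy between the separate, relaxed molecules of the two sides at ωB97M-V/def2-TZVP//B3LYP-D3(BJ)/def2-SVP in the gas phase: the nitro member, -51.2 kcal/mol; the cyano member, -48.3 kcal/mol, and the methoxycarbonyl member, -47.7 kcal/mol, about the same; the formyl member, -46.2 kcal/mol.

The second quantity is charge, taken at the varied position itself. The bond orders are of Wiberg's kind, in the IAO basis and the charges are IAO charges, at B3LYP-D3(BJ)/def2-SVP. In rising order of the charge on C9 at the transition state: the cyano member, -0.19 e, and the formyl member, -0.19 e, and the methoxycarbonyl member, -0.19 e, about the same; the nitro member, -0.11 e.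

What of C4, the other carbon of the alkene? The optimised structures carry -0.27 e on C4 at the transition state of the nitro member and -0.26 e on C4 at the transition state of the methoxycarbonyl member. The two remaining members show -0.26 e on C4 at the transition state of the formyl member and -0.26 e on C4 at the transition state of the cyano member. On the diene, C8 holds -0.25 e on C8 at the transition state of the nitro member and -0.25 e on C8 at the transition state of the methoxycarbonyl member. C6, the carbon with the acetate oxygen, holds 0.08 e on C6 at the transition state of the nitro member and 0.07 e on C6 at the transition state of the methoxycarbonyl member.

The last quantity is the progress of the two new bonds, C8-C9 next to the varied group and C6-C4 at the other end of the ring. Where on the path does the saddle point lie? The transition state is early in all four members. How far has each new bond come in each member? C8-C9 has covered 28% of the way to its product bond order at the transition state of the nitro member, and C6-C4 has covered 40% of the way to its product bond order. Among the carbon-bound groups, C8-C9 has covered 29% of the way to its product bond order at the transition state of the formyl member, and C6-C4 has covered 42% of the way to its product bond order. Next, C8-C9 has covered 31% of the way to its product bond order at the transition state of the cyano member, and C6-C4 has covered 40% of the way to its product bond order. Then, C8-C9 has covered 31% of the way to its product bond order at the transition state of the methoxycarbonyl member, and C6-C4 has covered 39% of the way to its product bond order.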